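`Br[C:7]([CH:1]=[CH2:3])=[CH2:4].C/[N:8]=[CH:6]/c1ccncc1`

The group on C7 is the one thing we change: bromo in one member, fluoro in the other. Let us draw the bromo member as `Br[C:7]([CH:1]=[CH2:3])=[CH2:4].C/[N:8]=[CH:6]/c1ccncc1>>C[N:8]1[CH2:4][C:7](Br)=[CH:1][CH2:3][C@H:6]1c1ccncc1`. In the fluoro member the diene is `C=CC(=C)F`, and the partner `C/N=C/c1ccncc1` stays as it is.

Now we read the board. C3-C6 and C4-N8 form, C1-C3, C4-C7 and C6-N8 drop to single bonds, and C1-C7 rises to a double bond. The new ring holds six atoms: N8, C4, C7, C1, C3 and C6. C7 itself takes on no new partner. It stands right next to C4, the atom that bonds to N8, and C1 lies between it and C3.

That leaves us with some open questions. What does swapping the group do to the barrier? Does C4-N8, beside the change, look any different at the transition state? And does C3-C6, on the other side of C1?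

We need a convention for the energies: unless something else is named, barriers are counted from the separated molecules and given in electronic energy, in the gas phase, at ωB97M-V/def2-TZVP//B3LYP-D3(BJ)/def2-SVP. In the calculation, going from the bromo member to the fluoro member raises the barrier in electronic energy above the separated molecules at ωB97M-V/def2-TZVP//B3LYP-D3(BJ)/def2-SVP in the gas phase by 3.4 kcal/mol, from 21.4 kcal/mol to 24.8 kcal/mol.

Next we look at the two transition states, and a word on terms comes in here: by bond order is meant the Wiberg bond order in the IAO basis, by charge the IAO charge, at B3LYP-D3(BJ)/def2-SVP. We begin at C4, the atom beside C7, with its new bond to N8. Side by side, the two members are about the same in the C4-N8 distance, the charge on C3, the charge on C6 and the charge on N8, all at the transition state.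

Now the other new bond, across the ring from C4: C3-C6 at the transition state of the fluoro member, 2.70 Å, is shorter than that bond at the transition state of the bromo member, 2.74 Å. Back on C4 itself, the charge on C4 at the transition state of the bromo member, -0.17 e, is more positive than that at the transition state of the fluoro member, -0.20 e.

Which of the two new bonds has come further in each member? C4-N8 is further along than C3-C6 at the transition state of the bromo member, with C3-C6 at 2.74 Å and C4-N8 at 1.85 Å at the transition state of the bromo member. For the other member, at the transition state of the fluoro member, C3-C6 is less advanced than C4-N8, with C3-C6 at 2.70 Å and C4-N8 at 1.83 Å at the transition state of the fluoro member.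

Where on the path do these transition states stand? The transition state is early in both members.

Where does the step end, once the ring is closed? For the products, the reaction energy in electronic energy between the separate, relaxed molecules of the two sides at ωB97M-V/def2-TZVP//B3LYP-D3(BJ)/def2-SVP in the gas phase for the bromo member, -33.8 kcal/mol, is lower than that for the fluoro member, -32.0 kcal/mol.

The calculation also has a second pair of barriers for the board, and the barrier in electronic energy above the separated molecules at B3LYP-D3(BJ)/def2-SVP in the gas phase for the fluoro member, 16.9 kcal/mol, is higher than that for the bromo member, 13.8 kcal/mol.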